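Note to self on one step: `[N-:9]=[N+:8]=[O:2].CCO[C:1]1=[CH:6]CCC1>>CCO[C@@:1]12CCC[C@@H:6]1[N:9]=[N:8][O:2]2`.

The forecaster thought the ethoxy group on C1 would govern everything. Before following that line, I want the structures straight.

The step drawn here, read from left to right, is a 1,3-dipolar cycloaddition of nitrous oxide to an alkene.

Partner A is `[N-:9]=[N+:8]=[O:2]`, which bears O2, N8 and N9, and partner B is `CCO[C:1]1=[CH:6]CCC1`, which bears C1 and C6.

Reading the drawing: partner A is a chain of three atoms with N8 in the middle, a formal positive charge on N8 and a formal negative charge on N9. Partner B is a five-membered carbon ring with a C1-C6 double bond. The ethoxy group sits on C1, and C6 carries one hydrogen. In the product O2-C1 and N9-C6 are new bonds. C1-C6 drops to a single bond, and O2-N8 drops to a single bond too. The new ring holds five atoms, C1, C6, N9, N8 and O2, and it shares the C1-C6 edge with the old carbon ring. The ethoxy group stays on C1, and C6 keeps its hydrogen, so both ends of the old double bond are stereocentres in the product as drawn.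

Back to the forecast. The forecaster reasoned that the lone pair on the ethoxy oxygen would push electron density onto C6. It reasoned that C6 would be the nucleophilic end of the alkene and that C1 would best carry positive charge. The forecaster judged partner A to be electron-poor, with N9 its most electrophilic site and O2 its less reactive end. It expected C6 to reach toward N9 and C1 toward O2. It expected a markedly uneven saddle point, with N9-C6 already short and O2-C1 still long. On the barrier, the forecaster reasoned that the stability of the linear form would make partner A a reluctant partner, and that the ethoxy group would still cut a good deal off. The forecaster inferred from that barrier that the transition state would sit midway along the path.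

Now the calculation, one item at a time, beginning with the geometry of the two new bonds. The optimised saddle point has O2-C1 measuring 2.29 Å at the transition state. The forecast of 2.35 Å for O2-C1 is 0.06 Å longer than the calculated value and counts as a hit. The second new bond appears there with N9-C6 measuring 2.00 Å. The forecast of 2.02 Å for N9-C6 is 0.02 Å longer than the calculated value and counts as a hit. For scale, the closed ring has O2-C1 measuring 1.44 Å at the product end of the path and N9-C6 measuring 1.47 Å.

Lengths alone leave open how far the bonding has come, so bond orders are next. Charges are IAO charges and bond orders are Wiberg bond orders in the IAO basis, at B3LYP-D3(BJ)/def2-SVP. The new pair shows O2-C1 with a bond order of 0.21 at the transition state alongside N9-C6 with a bond order of 0.44. The calculation also has O2-N8 with a bond order of 1.37, C1-C6 with a bond order of 1.38 and N9-N8 with a bond order of 2.07. As a share of the whole change, O2-C1 has covered 23% of the way to its product bond order, and N9-C6 has covered 44% of the way to its product bond order. At the transition state, N9-C6 is further along than O2-C1. Along the path N9-C6 changes before O2-C1, and along the path the bonds change in one stage. On average the two forming bonds stand at 34% of their change in bond order at the transition state. The blind forecast that the transition state would be central does not hold: the transition state is early.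

On charge, partner A has taken up 0.27 e of charge at the transition state, and partner B has given up 0.27 e of charge at the transition state.

Energies come last. Unless the sentence names something else, read every energy as electronic energy at ωB97M-V/def2-TZVP on geometries from B3LYP-D3(BJ)/def2-SVP in the gas phase and every barrier as measured from the complex of the two partners. Across the whole step the calculation has a -17.9 kcal/mol reaction energy at ωB97M-V/def2-TZVP//B3LYP-D3(BJ)/def2-SVP in the gas phase, in electronic energy, between the minima at the two ends of the path. Taking the saddle point apart into its partners shows what the shapes cost: the electronic distortion energy of partner B at B3LYP-D3(BJ)/def2-SVP in the gas phase, 10.8 kcal/mol, is smaller than that of partner A, 34.1 kcal/mol. Against that stands an electronic interaction energy of -25.4 kcal/mol between the two distorted partners at the transition state at B3LYP-D3(BJ)/def2-SVP in the gas phase. The 34.1 kcal/mol of electronic energy to distort partner A, the 10.8 kcal/mol of electronic energy to distort partner B and the electronic interaction energy of -25.4 kcal/mol between them add up to the barrier of 19.5 kcal/mol in electronic energy above the separated molecules at B3LYP-D3(BJ)/def2-SVP in the gas phase. The final figure for these notes is a 25.8 kcal/mol barrier at ωB97M-V/def2-TZVP//B3LYP-D3(BJ)/def2-SVP in the gas phase, in electronic energy, above the complex of the two partners. The blind forecast of 23.0 kcal/mol for the barrier in electronic energy above the complex of the two partners at ωB97M-V/def2-TZVP//B3LYP-D3(BJ)/def2-SVP in the gas phase lies 2.8 kcal/mol under the calculated value.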